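`C[C:6](=[O:2])/[CH:8]=[C:1](/c1ccncc1)[CH3:5]`

The bonds to be made and broken are H5-O2 and H5-C5, read from the reaction as drawn: `C[C:6](=[O:2])/[CH:8]=[C:1](/c1ccncc1)[CH3:5]>>C/[C:6]([OH:2])=[CH:8]/[C:1](c1ccncc1)=[CH2:5]`. As drawn, from left to right, this step is a [1,5] sigmatropic shift of hydrogen from a methyl group, cis to the carbonyl group, to the oxygen of an enone or enal, giving a dienol. The reactant `C[C:6](=[O:2])/[CH:8]=[C:1](\[CH3:5])c1ccncc1` is an enone: C6 carries the carbonyl oxygen O2 and a methyl group, and is joined to C8, a vinylic carbon bearing one hydrogen. C8 is doubly bonded to C1, and C1 carries a pyridine ring, attached at the carbon opposite the ring nitrogen, and the methyl carbon C5, which bears H5. The hydrogen H5 leaves C5 and ends on O2. Along the chain between these two atoms, C5-C1 rises to a double bond, C1-C8 drops to a single bond, C8-C6 rises to a double bond, and C6-O2 drops to a single bond. The product `[CH2:5]=[C:1](/[CH:8]=[C:6](/C)[OH:2])c1ccncc1` is a dienol: O2 now bears the former H5 as a hydroxyl group on C6, and C5 is a terminal methylene group on C1. Measured from the reactant at its lowest located minimum, the two barriers share one level, B3LYP-D3(BJ)/def2-SVP in the gas phase, which also gave geometries and harmonic frequencies; in this class one molecule passes through the saddle point. No vibration is ever at rest; what all of them keep at absolute zero is the zero-point energy, and its change enters the barrier. The electronic barrier of this step, 26.6 kcal/mol, becomes 24.0 kcal/mol with zero-point energy: the correction amounts to -2.6 kcal/mol. The median of the corrections over 225 counted steps of this class is -2.6 kcal/mol; between -2.8 kcal/mol and -2.5 kcal/mol lie four of five; the step told here lies inside that range. The rule to carry over: electronic barrier less 2.6 kcal/mol gives the barrier with zero-point energy, within 0.2 kcal/mol for at least four in five counted steps. Applied here the rule yields 24.0 kcal/mol, the calculation 24.0 kcal/mol; that leaves 0.0 kcal/mol, which is inside the margin.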